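I begin with the drawing: `o1c(C(OCC([C@@H]2C[C@@H](CC[C@@]2(C)[CH:4]=[CH2:1])C(C)=C)=C)=O)ccc1.C1CCC(CC1)[C:5]#[N+:9][O-:3]>>O(CC([C@@H]1C[C@@H](CC[C@@]1(C)[C@@H:4]1[O:3][N:9]=[C:5]([CH2:1]1)C1CCCCC1)C(=C)C)=C)C(=O)c1occc1`. C1 is a methylene end with no group on it. C4 carries one hydrogen and hangs on a quaternary ring carbon that also bears a methyl group. The neighbouring ring carbon holds an arm with a methylene double bond and a furan ester. The same ring has an isopropenyl group. On the other partner, C5 bears the cyclohexyl ring and has a triple bond to N9. N9 has the formal plus charge and O3 the formal minus.

The reaction is a cycloaddition of a nitrile oxide to a terminal alkene.

I commit to the bond list. C1-C5 forms. C4-O3 forms. C1-C4 becomes single. C5-N9 drops to a double bond. The product has a new five-membered ring of three carbons, a nitrogen and an oxygen. A neural network potential named OrbMol v2 produced both geometries and energies. The potential mimics ωB97M-V/def2-TZVPD. A small network trained on related steps at the potential's target DFT level corrected both geometries and energies.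

Now the geometry. How close are the new partners at the saddle point? The computed structure has lengths of 2.17 Å for C1-C5 and 2.34 Å for C4-O3 at the saddle point. I set beside them C1-C5 measuring 1.51 Å at the product end of the path and C4-O3 measuring 1.45 Å at the path's product end.

Lengths are one measure, and I want a second. I note that bond orders (Wiberg) and charges are those of GFN2-xTB. Which of the two new bonds has come further? The forming bonds show a C1-C5 bond order of 0.27 in the transition structure and a C4-O3 bond order of 0.18. What about the bonds of the reactants? I read a C1-C4 bond order of 1.69 in the transition state, a C5-N9 bond order of 2.11 and an N9-O3 bond order of 1.34.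

Which partner gives electrons? In the calculation, the substrate has given up electron density at the saddle point, and the cyclohexyl nitrile oxide has taken up electron density at the saddle point.

How high is the climb? I fix the terms: barriers are counted from the complex of the two partners, as gas-phase electronic energy. The calculation finds a 24.0 kcal/mol barrier. One conformer and arrangement of the partners was followed, and a lower one may exist.

And the product side? I write down a reaction energy that comes to -38.9 kcal/mol between the two end minima.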